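`C/[C:9](O)=[N:3]/[CH:4]=[CH2:2]`

The bonds that have to change are C9-C2, C4-C2, C4-N3 and C9-N3, all four of them in `C/[C:9](O)=[N:3]/[CH:4]=[CH2:2]>>C[C:9]1(O)[N:3]=[CH:4][CH2:2]1`. In this step, as in every member of its class, a carbon-carbon bond forms, a carbon-nitrogen single bond becomes a double bond, a carbon-carbon double bond becomes a single bond and a carbon-nitrogen double bond becomes a single bond; the members are steps that start from one molecule, all from a public data set and recomputed here. The class takes in which changing bonds share an atom and leaves out all else in a structure; in size the members go up to 10 non-hydrogen atoms.

The reactant is a single open-chain molecule, and its reacting atoms lie along one unbranched run: C9, N3, C4, C2. C9 is the carbon of the carbon-nitrogen double bond, and it carries a methyl group and a hydroxyl group. N3 bears no hydrogen and links C9 to C4. C4 bears one hydrogen and is joined by a double bond to C2, a methylene end with two hydrogens, so that N3 carries a vinyl group. C9 and C2 stand at the two ends of the run and share no bond in the reactant. C9-C2 forms between these ends, and at the saddle point the reacting atoms form a ring of four atoms. C9-N3 drops to a single bond, C4-N3 rises to a double bond, and C4-C2 drops to a single bond. The product is a four-membered ring with its double bond between N3 and C4, and C9 is now a ring carbon bearing the methyl and hydroxyl groups, with no hydrogen on it.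

On geometries from B3LYP-D3(BJ)/def2-SVP throughout: electronic energies in the gas phase, with barriers from the minimum at the reactant end of the path. Between B3LYP/def2-SVP and B3LYP-D3(BJ)/def2-SVP this step's barrier moves by -0.6 kcal/mol: from 51.4 kcal/mol to 50.8 kcal/mol. Its class, 289 steps computed alike, has a median of -0.3 kcal/mol for that change, with eight of ten from -0.8 kcal/mol to +0.1 kcal/mol: this step lies inside that span. A small median move, -0.3 kcal/mol: the allowance is what to mind; take the barrier at B3LYP/def2-SVP of a next step computed alike and add the median of its class; the barrier at B3LYP-D3(BJ)/def2-SVP should lie within 0.5 kcal/mol of that: it held in eight of ten or more of these steps. This step's own barriers, 51.4 kcal/mol at B3LYP/def2-SVP and 50.8 kcal/mol at B3LYP-D3(BJ)/def2-SVP, differ by 0.6 kcal/mol; once the median is added the distance is 0.3 kcal/mol (the sum: 51.1 kcal/mol): within the allowance. The 289 steps counted include this step.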